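What sits on the atoms that react, and what has to change? The reaction as drawn is `C/[CH:9]=[CH:3]/[CH:1]=[CH:8]/Cl.Fc1ccc(C[CH:4]=[O:2])cc1>>C[C@@H:9]1[CH:3]=[CH:1][C@H:8](Cl)[O:2][C@@H:4]1Cc1ccc(F)cc1`. The step drawn here, read from left to right, is a hetero-Diels-Alder reaction of a diene with a heterodienophile. C9 carries a methyl group and C8 carries a chlorine, and these two carbons are the ends of the chain C9, C3, C1, C8. In the partner, C4 holds the double bond to O2 and a methylene group that leads to a fluorinated benzene ring. Two bonds form, C9-C4 and C8-O2. The product is a ring of six atoms: O2, C4, C9, C3, C1 and C8. C4-O2 drops to a single bond, C9-C3 and C1-C8 each drop to a single bond, and C3-C1 rises to a double bond. The saddle point on this path is endo.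

What would one expect before any calculation? The forecaster reasoned that a carbonyl group is a poor partner for a simple diene. It thought the carbon-oxygen double bond strong and the aldehyde short of any activating group. The chlorine might help by easing a polarised transition state, and its inductive pull should also cut the reactivity of the diene. Substituents on both ends of the diene should add a cost as those ends pyramidalise. The barrier should therefore stand above that of a typical all-carbon cycloaddition. For the reaction energy, the forecaster reasoned that turning two pi bonds into two sigma bonds would release energy. It thought the carbon-oxygen pi bond would bring less gain than a carbon-carbon one. It expected a clearly downhill step with that smaller gain.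

Before any number can mean something, the scale has to be fixed. Here, unless the sentence names something else, read every energy as electronic energy at ωB97M-V/def2-TZVP on geometries from B3LYP-D3(BJ)/def2-SVP in the gas phase and every barrier as measured from the separated molecules. How high is the saddle point on that scale? The step faces a barrier that comes to 22.7 kcal/mol in electronic energy above the separated molecules at ωB97M-V/def2-TZVP//B3LYP-D3(BJ)/def2-SVP in the gas phase. The blind forecast of 32.0 kcal/mol for the barrier in electronic energy above the separated molecules at ωB97M-V/def2-TZVP//B3LYP-D3(BJ)/def2-SVP in the gas phase proved 9.3 kcal/mol too high.

The two partners also form a complex, the minimum at the reactant end of the path. What is the climb from that minimum? The calculation then shows a barrier that comes to 26.8 kcal/mol in electronic energy above the complex of the two partners at ωB97M-V/def2-TZVP//B3LYP-D3(BJ)/def2-SVP in the gas phase. How far apart do the two zeros lie? Counted from the complex of the two partners the barrier in electronic energy at B3LYP-D3(BJ)/def2-SVP in the gas phase is 6.9 kcal/mol higher than counted from the separated molecules. One caution: in a basis of this size each partner borrows the other's basis functions once the two are close, which lowers the complex and the transition state by a few kcal/mol against the separated molecules (basis-set superposition).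

Does the barrier stay put when only the method changes on the same geometries? The barrier in electronic energy above the separated molecules in the gas phase, always with the saddle point and the minima on both sides as optimised at B3LYP-D3(BJ)/def2-SVP, comes to 16.3 kcal/mol at B3LYP-D3(BJ)/def2-SVP, 19.2 kcal/mol at M06-2X/6-31G(d), 23.3 kcal/mol at M06-2X/def2-TZVP, 21.9 kcal/mol at ωB97X-D/6-311+G(d,p) and 22.7 kcal/mol at ωB97M-V/def2-TZVP. The next thing to know is the size of each shift against the level of the geometries. Set against B3LYP-D3(BJ)/def2-SVP, M06-2X/6-31G(d)//B3LYP-D3(BJ)/def2-SVP raises the barrier, counted from the separated molecules, by 2.9 kcal/mol; both barriers are in electronic energy in the gas phase. Then, set against B3LYP-D3(BJ)/def2-SVP, M06-2X/def2-TZVP//B3LYP-D3(BJ)/def2-SVP raises the barrier, counted from the separated molecules, by 7.0 kcal/mol; both barriers are in electronic energy in the gas phase. A third shift remains: set against B3LYP-D3(BJ)/def2-SVP, ωB97X-D/6-311+G(d,p)//B3LYP-D3(BJ)/def2-SVP raises the barrier, counted from the separated molecules, by 5.6 kcal/mol; both barriers are in electronic energy in the gas phase.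

Where does the step lead? The step has a reaction energy of -27.0 kcal/mol in electronic energy between the separate, relaxed molecules of the two sides at ωB97M-V/def2-TZVP//B3LYP-D3(BJ)/def2-SVP in the gas phase. The blind forecast of -17.0 kcal/mol for the reaction energy in electronic energy between the separate, relaxed molecules of the two sides at ωB97M-V/def2-TZVP//B3LYP-D3(BJ)/def2-SVP in the gas phase proved 10.0 kcal/mol too high. The path has a reaction energy of -17.5 kcal/mol in electronic energy between the minima at the two ends of the path at ωB97M-V/def2-TZVP//B3LYP-D3(BJ)/def2-SVP in the gas phase. The calculation gives a reaction energy of -15.8 kcal/mol in electronic energy between the minima at the two ends of the path at B3LYP-D3(BJ)/def2-SVP in the gas phase.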